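The pentafluorophenyl member: `Fc1c(F)c(F)c([C:3]#[C:9][CH2:7][B:6]2OCCO2)c(F)c1F.[CH2:8]=[O:4]>>Fc1c(F)c(F)c([C:3](=[C:9]=[CH2:7])[CH2:8][O:4][B:6]2OCCO2)c(F)c1F`. The 1,3-dioxolan-2-yl member: `C1COC([C:3]#[C:9][CH2:7][B:6]2OCCO2)O1.[CH2:8]=[O:4]>>C1COC([C:3](=[C:9]=[CH2:7])[CH2:8][O:4][B:6]2OCCO2)O1`.

The pair shown is made of two reactions of a single class: each time, from left to right as drawn, a propargylboration of an aldehyde, in which the far end of the triple bond takes the carbonyl carbon over a ring of six.

In both the pentafluorophenyl member and the 1,3-dioxolan-2-yl member, the left-hand side holds two molecules. One is formaldehyde, with C8 double-bonded to O4. The other carries a three-carbon chain: C3 is triple-bonded to C9, C9 is singly bonded to the methylene carbon C7, and C7 is bonded to B6, the boron atom of a five-membered ring that also holds two oxygen atoms and two carbon atoms. The right-hand side of each member is a single molecule, in which C3, C9 and C7 form an allene with C7 as its methylene end. Two bonds are new on the right-hand side: C3-C8 forms and B6-O4 forms. One bond is gone: C7-B6 breaks. The drawn bond orders change as well: O4-C8 drops to a single bond, C9-C7 rises to a double bond, and C3-C9, triple on the left-hand side, is double on the right-hand side.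

The one group changed between the members stands on C3. In the pentafluorophenyl member it is the pentafluorophenyl ring, bonded through a ring carbon; in the 1,3-dioxolan-2-yl member it is the 1,3-dioxolan-2-yl ring, bonded through the carbon between its two oxygen atoms. On each side, it sits directly on an atom whose bonds change: on the left-hand side C3 joins it to C9, on the right-hand side to C9 and C8.

Right-hand side less left-hand side, taken between the separate, relaxed molecules of the two sides: that is either member's reaction energy; lower means more negative or less positive, and a lower member is named only where the two differ by more than 1.0 kcal/mol; structures are not part of the comparison: reactants and products are the gas-phase ones in both media; neither the kind of energy nor the level changes: each number is an electronic reaction energy at B3LYP-D3(BJ)/def2-SVP. The pentafluorophenyl member has a reaction energy of -48.7 kcal/mol in the gas phase, the 1,3-dioxolan-2-yl member one of -52.0 kcal/mol; the 1,3-dioxolan-2-yl member's reaction energy is the lower of the two, by 3.3 kcal/mol. In a conductor-like polarizable continuum model of toluene, -47.3 kcal/mol is computed as the reaction energy of the pentafluorophenyl member, -50.3 kcal/mol as that of the 1,3-dioxolan-2-yl member; the 1,3-dioxolan-2-yl member's reaction energy is the lower of the two, by 3.0 kcal/mol. Run the 1,3-dioxolan-2-yl member's reaction forwards and the pentafluorophenyl member's backwards, on paper: the energy of that exchange is the 1,3-dioxolan-2-yl member's reaction energy less the pentafluorophenyl member's. Between the gas phase and the conductor-like model of toluene the shifts in reaction energy are +1.4 kcal/mol for the pentafluorophenyl member, +1.7 kcal/mol for the 1,3-dioxolan-2-yl member: the difference goes from -3.3 kcal/mol to -3.0 kcal/mol, a change of 0.3 kcal/mol. For 37 counted pairs from 41 reactions of the class, one reaction energy shifts by 1.9 kcal/mol and a pair's difference by 0.2 kcal/mol (median sizes); in eight pairs out of ten the difference changes by 0.4 kcal/mol at most; 26 pairs can be ranked in the gas phase, and in the conductor-like model of toluene the ranking is unchanged in 26, reversed in none and lost, as too close, in none; the pairs counted for the class include this pair. On a further pair from this class, the difference in the conductor-like model of toluene can be put equal to the one in the gas phase, a rule that is off by 0.4 kcal/mol or less eight times out of ten; the lower member stays the lower in 26 of 26 pairs that can be ranked; single reaction energies are shifted at least twice as much, 1.9 kcal/mol against 0.2 kcal/mol in the median; what is measured is the change of medium, not the error of the continuum model. For this pair the rule is off by 0.3 kcal/mol, a miss within the 0.4 kcal/mol that covers eight pairs in ten; the ranking is the same both times: the 1,3-dioxolan-2-yl member lies lower in the gas phase and in the conductor-like model of toluene.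

How often such an estimate holds was counted on some computed cases of the class; for further cases it may hold less often.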